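On seeing the structures, the forecaster thought of a five-membered ring that opens by giving up one carbon-carbon bond while nothing new is made in exchange. The forecaster reasoned that the electron pair of that bond would then be shared out unevenly. It reasoned that the methylene end would hand the pair over and that the methyl-bearing carbon would keep it. The open chain was thought to be reachable only through conjugation along the diamino-ethene bridge. The forecaster argued that separating charge with no surrounding medium should be costly, and that the starting ring should offer nothing that helps an ordinary single bond to part. From this it expected a demanding climb. It also expected the open form to lie close beneath the top of the path, so the saddle point should already look like the open chain, with the breaking bond stretched beyond its usual span.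

What has to be known before any of this can be weighed? To begin with, what the drawings themselves say. The reactant is `C[CH:1]1[C:6](N)=[C:4](N)[NH:3][CH2:7]1`, a ring of five atoms: C1, C6, C4, N3 and C7. C1 bears the methyl group, C6 and C4 each bear an amino group, and N3 carries a hydrogen. The product is `C[CH-:1]/[C:6](N)=[C:4](/N)[NH+:3]=[CH2:7]`. In it C1-C7 breaks, and C7-N3 rises to a double bond. As drawn, C1 ends with a formal negative charge and N3 with a formal positive one.

How long is the bond at the start, and how long at the top? The calculation gives C1-C7 at 1.55 Å at the reactant end of the path and C1-C7 at 2.51 Å at the transition state. Is that point a true saddle? It carries a single imaginary frequency of 278i cm-1, and the path has a single stage.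

How much bonding is left across the gap? A convention is needed here: the charges are IAO charges and the bond orders are of Wiberg's kind, in the IAO basis, at B3LYP-D3(BJ)/def2-SVP. The calculation then gives C1-C7 with a bond order of 0.40 at the transition state, and C1-C7 stands at 68% of its change in bond order. What of the bonds around the ring? At the same point the calculation finds C1-C6 with a bond order of 1.39, C7-N3 with a bond order of 1.25 and C4-C6 with a bond order of 1.35.

Where does the charge sit? For the methyl-bearing carbon the calculation gives -0.10 e on C1 at the reactant end of the path and -0.20 e on C1 at the transition state. For the methylene carbon it gives -0.12 e on C7 at the reactant end of the path and -0.31 e on C7 at the transition state. By these charges, the guess that the methylene end would hand the pair over does not hold at the transition state, where C7 has gained more negative charge than C1.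

How high is the climb? Again a convention comes ahead of the number: unless something else is named, an energy here is an electronic energy at ωB97M-V/def2-TZVP on geometries from B3LYP-D3(BJ)/def2-SVP in the gas phase, and a barrier is counted from the minimum at the reactant end of the path. With three functionals applied to one geometry, the same saddle point gives a barrier in electronic energy above the minimum at the reactant end of the path in the gas phase of 48.3 kcal/mol at B3LYP-D3(BJ)/def2-SVP, 54.0 kcal/mol at M06-2X/def2-TZVP and 56.2 kcal/mol at ωB97M-V/def2-TZVP. Where does the open chain end up? The calculation gives a reaction energy of 47.8 kcal/mol in electronic energy between the minima at the two ends of the path at ωB97M-V/def2-TZVP//B3LYP-D3(BJ)/def2-SVP in the gas phase.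

Now the items of the forecast, one by one. On the height of the climb: the blind forecast of 42.0 kcal/mol for the barrier in electronic energy above the minimum at the reactant end of the path at ωB97M-V/def2-TZVP//B3LYP-D3(BJ)/def2-SVP in the gas phase came out 14.2 kcal/mol too low. On the length of the breaking bond: the blind forecast of 2.20 Å for C1-C7 at the transition state came out 0.31 Å too short. On the place of the saddle point along the path: the blind forecast that the transition state would be late holds: this is a late transition state.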